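What does one chlorine atom do to a ring-forming step when it sits on the very carbon that has to bond to oxygen? The case at hand pairs two dienes with one aldehyde, `O=Cc1ccccc1Cl`. In the chloro member the diene is `C=C/C=C/Cl`, and the step as drawn is `Cl/[CH:8]=[CH:1]/[CH:6]=[CH2:5].Clc1ccccc1[CH:4]=[O:2]>>Clc1ccccc1[C@@H:4]1[CH2:5][CH:6]=[CH:1][C@H:8](Cl)[O:2]1`. In the hydrogen member the diene is `C=CC=C`, and the step as drawn is `[CH2:5]=[CH:6][CH:1]=[CH2:8].Clc1ccccc1[CH:4]=[O:2]>>Clc1ccccc1[C@H:4]1[CH2:5][CH:6]=[CH:1][CH2:8][O:2]1`. The one change is the group on C8, a chlorine atom or a hydrogen atom.

Both drawings show the same bond changes. C5-C4 forms and C8-O2 forms, which gives a six-membered ring of C4, C5, C6, C1, C8 and O2. C4-O2 drops to a single bond, C6-C1 rises to a double bond, C5-C6 drops to a single bond and C1-C8 drops to a single bond. The varied group therefore stands directly on an atom that gains a bond, while C5 lies at the other end of the diene. Two questions are open. Does the group on C8 shift the barrier, and by how much? Does it touch the new bond at C8 alone, or both new bonds?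

The level is ωB97M-V/def2-TZVP//B3LYP-D3(BJ)/def2-SVP in the gas phase, the energies are given in electronic energy and a barrier is counted from the separated molecules, unless something else is named. On that footing, going from the hydrogen member to the chloro member lowers the barrier in electronic energy above the separated molecules at ωB97M-V/def2-TZVP//B3LYP-D3(BJ)/def2-SVP in the gas phase by 1.5 kcal/mol, from 23.3 kcal/mol to 21.8 kcal/mol.

Now the transition states. Both are endo, and in each the reacting atoms form a ring of six atoms. The transition state is central in both members. For what follows, bond orders are Wiberg bond orders in the IAO basis, at B3LYP-D3(BJ)/def2-SVP. The bond to take up next is the one that touches the changed atom. How far has C8-O2 come in each member? The share of its change in bond order that C8-O2 has made at the transition state of the chloro member, 36%, is smaller than that at the transition state of the hydrogen member, 42%. Then comes the bond at the other end of the diene, C5-C4, along with the mean of the pair. The two members are about the same in the mean share of their change in bond order that the two forming bonds have made and the share of its change in bond order that C5-C4 has made, all at the transition state. How do the two new bonds stand to one another within the hydrogen member? At the transition state of the hydrogen member, C5-C4 and C8-O2 are about equally far along. How evenly do the two forming bonds change across the pair? The synchronicity at the transition state of the hydrogen member, 0.97, is larger than that at the transition state of the chloro member, 0.85.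

And where does each step end, with the new ring in place? The reaction energy in electronic energy between the separate, relaxed molecules of the two sides at ωB97M-V/def2-TZVP//B3LYP-D3(BJ)/def2-SVP in the gas phase for the hydrogen member, -26.5 kcal/mol, and that for the chloro member, -26.6 kcal/mol, are about the same.

Last come the barriers from the method behind the geometries. The chloro member has a 17.1 kcal/mol barrier in electronic energy above the separated molecules at B3LYP-D3(BJ)/def2-SVP in the gas phase for the chloro member, and the hydrogen member has an 18.1 kcal/mol barrier in electronic energy above the separated molecules at B3LYP-D3(BJ)/def2-SVP in the gas phase for the hydrogen member.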